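In `C[C:1]1=[CH:8][CH2:7][CH:10]=[C:5](C(F)F)[CH2:11]1>>C[c:1]1[cH:8][cH:7][cH:10][c:5](C(F)F)[cH:11]1.[H][H]`, the reacting carbons are C7 and C11; a methyl group on C1 and a difluoromethyl group on C5 stand next to C11, whereas the ring carbons next to C7 carry hydrogen alone. As drawn, from left to right, this step is a loss of dihydrogen from a cyclohexa-1,4-diene to an arene. On the left stands one molecule, `C[C:1]1=[CH:8][CH2:7][CH:10]=[C:5](C(F)F)[CH2:11]1`, a six-membered carbon ring in which C7 and C11 are methylene carbons, with H7 among the two hydrogens on C7 and H11 among the two on C11. On the right stand two molecules: `C[c:1]1[cH:8][cH:7][cH:10][c:5](C(F)F)[cH:11]1`, a benzene ring bearing the methyl and difluoromethyl groups, and dihydrogen, `[H][H]`. The new bond is H7-H11, which joins two hydrogens drawn on different ring carbons on the left. The bonds C7-H7 and C11-H11 are gone, and C7 and C11 each end as a ring carbon bearing one hydrogen. C7-C8, C7-C10, C1-C11 and C11-C5, drawn single in the diene, gain double-bond character in the arene. C8-C1 and C5-C10, drawn double in the diene, become arene ring bonds.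

The geometries, the harmonic frequencies and the energies all come from one level, B3LYP-D3(BJ)/def2-SVP in the gas phase; each reaction energy is the difference between the separate, relaxed molecules of the two sides: what the product side has, less what the reactant side has; throughout this class one molecule becomes two; 298.15 K, every species an ideal gas at 1 atm. This step's reaction energy is 2.0 kcal/mol in electronic energy and -13.4 kcal/mol in free energy: a correction of -15.4 kcal/mol. The entropy term alone comes to -9.6 kcal/mol: two molecules move and turn freely where one did, and what was vibration is now free motion; the rest of the correction, -5.8 kcal/mol, is zero-point energy and thermal enthalpy. Across all classes, over 8,144 computed steps in which one molecule becomes two (none larger than 24 non-hydrogen atoms), -15.1 kcal/mol is the median correction, and from -17.1 kcal/mol to -13.3 kcal/mol lie four in five; for a step whose class is not counted, that gives: electronic reaction energy less 15.1 kcal/mol, margin 2.0 kcal/mol. The margin is too narrow for some kinds of splitting, though, which take off about 18 kcal/mol. In this class by itself 117 steps are counted: a median correction of -13.8 kcal/mol, with four in five from -15.3 kcal/mol to -13.3 kcal/mol; the step told here stands under that range. On a further step of the class the estimate of the reaction energy in free energy is its electronic reaction energy less 13.8 kcal/mol, give or take 1.5 kcal/mol, that range's farthest reach from its median; the margins told here describe the correction's spread, not the reaction energy's accuracy. Here the rule by the count of molecules yields -13.1 kcal/mol and the calculation -13.4 kcal/mol: a gap of 0.3 kcal/mol, inside that rule's margin of 2.0 kcal/mol. The class's rule, worked likewise: 2.0 kcal/mol less 13.8 kcal/mol gives -11.8 kcal/mol, 1.6 kcal/mol from the computed -13.4 kcal/mol, outside the class's margin of 1.5 kcal/mol; on this step the rule by the count of molecules is the closer of the two.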